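Student: In `COc1ccc([C:3]2=[C:7](C)[CH2:9][S@@:4](=O)[O:6][CH2:5]2)cc1>>COc1ccc([C:3]([C:7](C)=[CH2:9])=[CH2:5])cc1.O=[S:4]=[O:6]`, which bonds have to be made and broken, and what stands on each side of the step?

Tutor: Two bonds break, C9-S4 and C5-O6, and no pair of atoms that is unbonded in the reactant is joined on the product side. As drawn, from left to right, this step is a retro-hetero-Diels-Alder loss of sulfur dioxide from a sultine to a diene.

Take the left side. The sultine `COc1ccc([C:3]2=[C:7](C)[CH2:9][S@@:4](=O)[O:6][CH2:5]2)cc1` is one molecule with a ring of six atoms: going round it you meet C3, C7, C9, S4, O6 and C5, and then C3 again. The ring holds one carbon-carbon double bond, C7-C3. C7 carries a methyl group, and C3 carries a para-methoxyphenyl group. C9 and C5 are methylene carbons, C9 joined to S4 and C5 joined to O6. S4 is bonded to C9 and O6 within the ring, carries a further, doubly bonded oxygen outside the ring, and is a stereocentre as drawn.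

On the right stand two separate molecules. One is the diene `[CH2:9]=[C:7](C)[C:3](=[CH2:5])c1ccc(OC)cc1`, whose chain runs C5, C3, C7, C9, with methylene ends at C5 and C9. The other is sulfur dioxide, `O=[S:4]=[O:6]`, in which S4 holds O6 and the second oxygen.

Now compare the two drawings bond by bond. C9-C7 rises to a double bond. C3-C5 rises to a double bond as well. C7-C3 drops to a single bond and links the two new double bonds. O6-S4 rises to a double bond.

The two levels differ in how the energy is computed, not in the structures: the geometries are those of B3LYP-D3(BJ)/def2-SVP; reaction energies are differences between the separate, relaxed molecules of the two sides; the energies are electronic, in the gas phase. At B3LYP-D3(BJ)/def2-SVP this step's reaction energy is 17.2 kcal/mol; at B3LYP-D3(BJ)/def2-TZVP it is 6.8 kcal/mol: a shift of -10.4 kcal/mol. In this class, with 326 steps counted, the shift has a median of -10.8 kcal/mol, eight of ten from -11.6 kcal/mol to -10.1 kcal/mol; this step is among those counted and lies inside that span. On a further step of the class, take 10.8 kcal/mol off the value at B3LYP-D3(BJ)/def2-SVP, and the result estimates that step's reaction energy at B3LYP-D3(BJ)/def2-TZVP, give or take 0.8 kcal/mol (how far that span reaches from its median); that margin is on the change of level alone. For this step the rule yields 17.2 kcal/mol less 10.8 kcal/mol, that is 6.4 kcal/mol, where B3LYP-D3(BJ)/def2-TZVP gives 6.8 kcal/mol; the difference, 0.4 kcal/mol, is inside the margin.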